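I read the groups off the drawing: `COC/[CH:7]=[CH:3]/[CH:9]=[CH:1]/COC[CH:4]=[CH2:6]>>COC[C@H:7]1[CH2:6][C@@H:4]2COC[C@H:1]2[CH:9]=[CH:3]1`. C7 carries a methoxymethyl group. C1 carries a chain of carbon, oxygen and carbon, and that chain ends at C4. C4 is the inner carbon of a vinyl group, and C6 is its methylene end. C3 and C9 carry only hydrogen. So C7, C3, C9 and C1 make up a run of two conjugated double bonds. I commit to the bond changes now. C1-C4 is a new bond. C7-C6 is a new bond. C4-C6 drops to a single bond. C1-C9 and C3-C7 each drop to a single bond. C9-C3 rises to a double bond. The product has a six-membered carbon ring fused to a five-membered ring that holds the oxygen.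

As drawn, from left to right, this step is an intramolecular Diels-Alder reaction.

The transition state on this path has a trans ring fusion. From these structures the forecaster reasoned that no strong electronic push and pull would ease the barrier. The forecaster argued that the remaining cost would lie in distortion at the transition state. It judged trans the harder of the two options for a tether of three atoms. It expected a barrier somewhat above that of an unactivated intermolecular case. The forecaster thought that turning two pi bonds into two sigma bonds would be strongly favourable. It expected the fused bicycle and the lost diene conjugation to offset part of that. It reasoned that the trans fusion should make the step somewhat less exothermic than a cis-fused case.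

Now I need an energy. What follows is electronic energy at ωB97M-V/def2-TZVP on geometries from B3LYP-D3(BJ)/def2-SVP in the gas phase, with each barrier counted from the reactant at its lowest located minimum, wherever nothing else is named. How high is the climb? The calculation gives a 27.2 kcal/mol barrier above the reactant at its lowest located minimum, in electronic energy at ωB97M-V/def2-TZVP//B3LYP-D3(BJ)/def2-SVP in the gas phase. The blind forecast of 29.0 kcal/mol for the barrier in electronic energy above the reactant at its lowest located minimum at ωB97M-V/def2-TZVP//B3LYP-D3(BJ)/def2-SVP in the gas phase proved 1.8 kcal/mol too high, which counts as a hit.

I go through the kinds of energy in turn. Zero-point energy comes in with a 27.6 kcal/mol barrier above the reactant at its lowest located minimum, in electronic energy with zero-point energy at ωB97M-V/def2-TZVP//B3LYP-D3(BJ)/def2-SVP in the gas phase.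

The enthalpy of activation is the heat taken up at constant pressure in going from the reactant to the saddle point. Here I have a 26.4 kcal/mol barrier above the reactant at its lowest located minimum, in enthalpy at ωB97M-V/def2-TZVP//B3LYP-D3(BJ)/def2-SVP in the gas phase.

Free energy is next, and the calculation has a 30.6 kcal/mol barrier above the reactant at its lowest located minimum, in free energy (harmonic, 1 atm) at ωB97M-V/def2-TZVP//B3LYP-D3(BJ)/def2-SVP in the gas phase. The treatment of the low modes and the standard state bring me to a 29.5 kcal/mol barrier above the reactant at its lowest located minimum, in free energy (low modes after Grimme, 1 M) at ωB97M-V/def2-TZVP//B3LYP-D3(BJ)/def2-SVP in the gas phase.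

I keep the geometries and change the method. The barrier in electronic energy above the reactant at its lowest located minimum in the gas phase, always with the saddle point and the minima on both sides as optimised at B3LYP-D3(BJ)/def2-SVP, comes to 22.3 kcal/mol at B3LYP-D3(BJ)/def2-SVP, 25.4 kcal/mol at B3LYP-D3(BJ)/def2-TZVP, 26.0 kcal/mol at M06-2X/6-311+G(d,p), 28.3 kcal/mol at ωB97X-D/6-311+G(d,p) and 27.2 kcal/mol at ωB97M-V/def2-TZVP.

Where does the step lead? The path ends with a reaction energy that comes to -41.7 kcal/mol between the minima at the two ends of the path, in electronic energy at ωB97M-V/def2-TZVP//B3LYP-D3(BJ)/def2-SVP in the gas phase. The step carries a reaction energy that comes to -36.0 kcal/mol between the reactant and the product, each at its lowest located minimum, in electronic energy at ωB97M-V/def2-TZVP//B3LYP-D3(BJ)/def2-SVP in the gas phase. The blind forecast of -36.0 kcal/mol for the reaction energy in electronic energy between the reactant and the product, each at its lowest located minimum at ωB97M-V/def2-TZVP//B3LYP-D3(BJ)/def2-SVP in the gas phase proved exactly right, which counts as a hit.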